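A: Start with `C[C@:9]1([CH:4]=O)C[C@H:8]1[C:3]#N`. It is a cyclopropane. C9 carries a methyl group and the aldehyde carbon C4. Its ring neighbour C8 carries one hydrogen and the nitrile carbon C3. The third ring atom is a plain methylene.

B: And the products?

A: `C[C:9]1=[CH:8]C1` and `N#[C:3][CH:4]=O`. The aldehyde carbon and the nitrile carbon leave the ring and end up joined to each other. So C9-C4 breaks, C8-C3 breaks, and C4-C3 forms. In the hydrocarbon that remains, C9-C8 rises to a double bond, and the three-membered ring stays closed.

B: Four atoms, then: C9, C4, C3, C8. How are they arranged at the saddle point?

A: The reacting atoms form a ring of four atoms there. Two substituents on adjacent ring carbons are handed to each other in the same step.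

B: At which level was that saddle point located?

A: At B3LYP-D3(BJ)/def2-SVP, along with the minima on both sides of it. The other levels are single points on those geometries.

B: Then my questions are these. How high is the barrier? How much does the number move when the level changes? Does it move the same way for both other levels?

A: Conventions come before any energy: the level is B3LYP-D3(BJ)/def2-SVP in the gas phase and the energies are given in electronic energy, unless something else is named; a barrier is counted from the minimum at the reactant end of the path.

B: Good. Give me the shifts, one level after the other.

A: The calculation gives this for the one: in electronic energy in the gas phase, the change from B3LYP-D3(BJ)/def2-SVP to M06-2X/def2-TZVP//B3LYP-D3(BJ)/def2-SVP raises the barrier, counted from the minimum at the reactant end of the path, by 4.0 kcal/mol.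

B: And for the other?

A: There, in electronic energy in the gas phase, the change from B3LYP-D3(BJ)/def2-SVP to ωB97M-V/def2-TZVP//B3LYP-D3(BJ)/def2-SVP raises the barrier, counted from the minimum at the reactant end of the path, by 4.0 kcal/mol.

B: Now the barriers themselves, in that order of levels.

A: According to the calculation, the barrier in electronic energy above the minimum at the reactant end of the path in the gas phase, always with the saddle point and the minima on both sides as optimised at B3LYP-D3(BJ)/def2-SVP, comes to 98.3 kcal/mol at B3LYP-D3(BJ)/def2-SVP, 102.3 kcal/mol at M06-2X/def2-TZVP and 102.3 kcal/mol at ωB97M-V/def2-TZVP.

B: What does the step cost between its two ends? Begin with the level of the geometry.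

A: The calculation gives a reaction energy of 57.4 kcal/mol in electronic energy between the minima at the two ends of the path at B3LYP-D3(BJ)/def2-SVP in the gas phase.

B: Next level.

A: That single point yields a reaction energy of 58.2 kcal/mol in electronic energy between the minima at the two ends of the path at M06-2X/def2-TZVP//B3LYP-D3(BJ)/def2-SVP in the gas phase.

B: And the remaining one?

A: The calculation gives a reaction energy of 58.9 kcal/mol in electronic energy between the minima at the two ends of the path at ωB97M-V/def2-TZVP//B3LYP-D3(BJ)/def2-SVP in the gas phase.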